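I read the drawing before anything else. The reaction of the 4-nitrophenyl member is `O=[N+]([O-])c1ccc([C:11]2=[CH:7][C@@H:3]3[C:9](C(F)(F)F)=[CH:2][C@H:5]2[C:8](=O)[O:4]3)cc1>>O=[C:8]=[O:4].O=[N+]([O-])c1ccc(-[c:11]2[cH:5][cH:2][c:9](C(F)(F)F)[cH:3][cH:7]2)cc1`. The difluoromethyl member starts from `O=[C:8]1[C@H:5]2[CH:2]=[C:9](C(F)(F)F)[C@@H:3]([O:4]1)[CH:7]=[C:11]2C(F)F`. I find the six-membered ring in both: C11, C7, C3, C9, C2, C5. C3 carries O4. C5 carries the carbonyl carbon C8. O4 and C8 are joined, and this two-atom bridge spans the ring. C9 bears the trifluoromethyl group. C11 bears the group that varies. Everything else is identical.

Which bonds go? C5-C8 and C3-O4 break. Carbon dioxide leaves with C8 and O4, and a benzene ring remains. I place the change now. C11 is bonded to C5, an atom of a breaking bond. The varied group touches neither breaking bond.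

What would one expect from this? The forecaster reasoned that an aryl group on C11 would extend conjugation into the forming ring. It reasoned that the aryl ring would also spread the positive charge developing as the carbon-oxygen bond stretched. The forecaster thought the nitro group would weaken that donation. It still judged that even an electron-poor aryl ring would stabilise that charge better than difluoromethyl. The difluoromethyl group would offer no pi system and should destabilise the positive character in the ring. The forecaster expected the 4-nitrophenyl member to have the lower barrier and guessed a size for the gap.

Energies are given in electronic energy at ωB97M-V/def2-TZVP//B3LYP-D3(BJ)/def2-SVP in the gas phase, unless something else is named, and a barrier is counted from the reactant at its lowest located minimum. On the order of the members, the blind forecast that the 4-nitrophenyl member would have the lower barrier holds: the barrier in electronic energy above the reactant at its lowest located minimum at ωB97M-V/def2-TZVP//B3LYP-D3(BJ)/def2-SVP in the gas phase for the difluoromethyl member, 20.5 kcal/mol, is higher than that for the 4-nitrophenyl member, 19.1 kcal/mol. The blind forecast of 2.0 kcal/mol for the gap by which the 4-nitrophenyl member would lie below the other, both barriers taken in electronic energy above the reactant at its lowest located minimum at ωB97M-V/def2-TZVP//B3LYP-D3(BJ)/def2-SVP in the gas phase, came out 0.6 kcal/mol too large, which counts as a hit. Going from 4-nitrophenyl to difluoromethyl on C11, the barrier in electronic energy above the reactant at its lowest located minimum at ωB97M-V/def2-TZVP//B3LYP-D3(BJ)/def2-SVP in the gas phase of the difluoromethyl member lies 1.4 kcal/mol above that of the 4-nitrophenyl member.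

I commit to the transition states next. The charges are IAO charges and the bond orders are of Wiberg's kind, in the IAO basis, at B3LYP-D3(BJ)/def2-SVP. The varied group stands beside C5. I ask about C5-C8 and then C3-O4. Together with the atoms of both bonds, the two members are about the same in the C5-C8 distance, the C3-O4 distance, the charge on C5, the charge on C3, the charge on O4 and the charge on C8, all at the transition state.

Now each member by itself. I start with the aryl case: at the transition state of the 4-nitrophenyl member, C3-O4 is further along than C5-C8. I turn to the other one: C3-O4 is further along than C5-C8 at the transition state of the difluoromethyl member. And the position on the path? The transition state is early in both members.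

Where does the step end? The reaction energy in electronic energy between the separate, relaxed molecules of the two sides at ωB97M-V/def2-TZVP//B3LYP-D3(BJ)/def2-SVP in the gas phase for the 4-nitrophenyl member, -44.1 kcal/mol, and that for the difluoromethyl member, -44.2 kcal/mol, are about the same. One check remains, on the barriers at the geometry's own method: the barrier in electronic energy above the reactant at its lowest located minimum at B3LYP-D3(BJ)/def2-SVP in the gas phase for the 4-nitrophenyl member, 14.4 kcal/mol, is lower than that for the difluoromethyl member, 15.6 kcal/mol.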